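`CCC[C:3]#[N+:9][S-:8].c1csc([CH:7]=[CH2:5])n1`

A propyl chain sits on C3 and a thiazole ring sits on C7 in this step: `CCC[C:3]#[N+:9][S-:8].c1csc([CH:7]=[CH2:5])n1>>CCC[C:3]1=[N:9][S:8][CH2:5][C@@H:7]1c1nccs1`. C3 is the carbon end of a nitrile sulfide. It carries the propyl chain and, as drawn, a triple bond to N9. N9 bears the formal plus charge, and S8, at the far end of the three-atom unit, bears the formal minus charge and has no other group on it. The other partner is a thiazole with a vinyl group. C7 is the vinyl carbon with one hydrogen, and it is bonded to the thiazole carbon that stands between the ring sulfur and the ring nitrogen. C5 is the methylene end of the vinyl group. The sulfur inside the thiazole is a different atom from S8 and carries no label.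

Now trace the atoms across to the product. Two bonds form in this step. C3-C7 forms, which puts the propyl-bearing carbon next to the thiazole-bearing carbon, and S8-C5 forms, which puts the sulfur on the methylene end. C7-C5 drops to a single bond, and C3-N9 drops to a double bond. The nitrogen-sulfur link stays in place, and the product is neutral as drawn, with both formal charges gone.

The product holds a five-membered ring of three carbons, one nitrogen and one sulfur. The propyl chain stands on the carbon of its carbon-nitrogen double bond, and the thiazole stands on the neighbouring ring carbon, which is a stereocentre drawn as one hand. The thiazole ring itself comes through unchanged.

How high is the barrier to this step? Each number in a solvent rests on single points at the gas-phase geometries, in electronic energy at B3LYP-D3(BJ)/def2-SVP, and is set against the gas phase; the barrier is counted from the complex of the two partners; up to 0.5 kcal/mol counts as about the same. The calculated path for this step has a barrier of 9.7 kcal/mol in the gas phase. Acetonitrile raises the barrier by 2.0 kcal/mol in the conductor-like model and raises it by 1.8 kcal/mol in SMD. Toluene raises the barrier by 1.0 kcal/mol in the conductor-like model and raises it by 1.1 kcal/mol in SMD. Of the two solvents in the conductor-like model, acetonitrile gives the higher barrier, by 1.0 kcal/mol. By charge is meant the IAO charge. The labelled atoms are C3, N9 and S8 of the nitrile sulfide and C7 and C5 of the vinyl group; at them C3-C7 and S8-C5 form, C3-N9 drops to a double bond and C7-C5 drops to a single bond. At the transition state the labelled atoms bear about as much charge, signs aside, as at the reactant end of the path. In every 100 steps computed alike whose labelled atoms bear about as much charge, signs aside, at the transition state, acetonitrile in the conductor-like model lowers the barrier in 51, raises it in 16 and leaves it about the same in 33: this step belongs to the 16 with the higher barrier; in SMD acetonitrile raises this step's barrier.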